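`C[C:6](=O)[CH:8](C)[C:3](N)=[O:2]`

A: Start with the ring of four atoms at the saddle point: O2, C3, C8 and C6. All the bonds that change lie in it.

B: Which molecule are we looking at?

A: The reactant is `CC(=O)C(C)C(N)=O`, with labels `C[C:6](=O)[CH:8](C)[C:3](N)=[O:2]`. C8 is the carbon between two carbonyl groups. It carries a methyl group, the acetyl carbon C6 and the amide carbon C3. O2 is the amide oxygen on C3.

B: And the product?

A: It is `C/[CH:8]=[C:3](\N)[O:2][C:6](C)=O`. The acetyl group has moved from carbon to oxygen. C6-O2 forms and C6-C8 breaks. C3-O2 drops to a single bond. C3-C8 rises to a double bond.

B: So the acetyl carbon C6 is handed across from C8 to O2, with C3 as the atom between them. The amino group stays on C3 and the methyl group stays on C8?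

A: Yes, both are untouched, and so is the carbonyl oxygen on C6.

B: Then two questions are open. How high is the climb to that saddle point? And how much does the number move when the level of theory changes?

A: The convention comes ahead of any number: barriers are counted from the minimum at the reactant end of the path; unless something else is named they are given in electronic energy, in the gas phase, at B3LYP-D3(BJ)/def2-SVP. The saddle point and the minima on both sides were optimised there, and every other level is a single point on those geometries.

B: Then give me the geometry's own level.

A: The calculation gives a barrier of 52.9 kcal/mol in electronic energy above the minimum at the reactant end of the path at B3LYP-D3(BJ)/def2-SVP in the gas phase. For the two ends of the path it gives a reaction energy in electronic energy between the minima at the two ends of the path at B3LYP-D3(BJ)/def2-SVP in the gas phase that comes to 16.9 kcal/mol.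

B: Next in line by name is the same level with the dispersion term left off.

A: There the calculation gives a barrier of 52.4 kcal/mol in electronic energy above the minimum at the reactant end of the path at B3LYP/def2-SVP//B3LYP-D3(BJ)/def2-SVP in the gas phase. As for the shift, set against B3LYP-D3(BJ)/def2-SVP, B3LYP/def2-SVP//B3LYP-D3(BJ)/def2-SVP moves the barrier, counted from the minimum at the reactant end of the path, by 0.5 kcal/mol, which counts as about the same, both in electronic energy in the gas phase.

B: And its reaction energy?

A: The calculation gives a reaction energy in electronic energy between the minima at the two ends of the path at B3LYP/def2-SVP//B3LYP-D3(BJ)/def2-SVP in the gas phase that comes to 15.0 kcal/mol.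

B: Now the two levels with the other basis set. Take them one at a time.

A: For the first of them the calculation gives a barrier of 54.9 kcal/mol in electronic energy above the minimum at the reactant end of the path at M06-2X/def2-TZVP//B3LYP-D3(BJ)/def2-SVP in the gas phase. Set against B3LYP-D3(BJ)/def2-SVP, M06-2X/def2-TZVP//B3LYP-D3(BJ)/def2-SVP raises the barrier, counted from the minimum at the reactant end of the path, by 2.0 kcal/mol, both in electronic energy in the gas phase. Beside it stands a reaction energy in electronic energy between the minima at the two ends of the path at M06-2X/def2-TZVP//B3LYP-D3(BJ)/def2-SVP in the gas phase that comes to 15.2 kcal/mol.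

B: And the remaining level?

A: The calculation gives a barrier of 54.6 kcal/mol in electronic energy above the minimum at the reactant end of the path at ωB97M-V/def2-TZVP//B3LYP-D3(BJ)/def2-SVP in the gas phase, and with it a reaction energy in electronic energy between the minima at the two ends of the path at ωB97M-V/def2-TZVP//B3LYP-D3(BJ)/def2-SVP in the gas phase that comes to 17.4 kcal/mol.

B: What is its shift against the geometry's own level?

A: Set against B3LYP-D3(BJ)/def2-SVP, ωB97M-V/def2-TZVP//B3LYP-D3(BJ)/def2-SVP raises the barrier, counted from the minimum at the reactant end of the path, by 1.7 kcal/mol, both in electronic energy in the gas phase.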